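`CO/[CH:9]=[CH:8]/[CH:1]=[CH:5]/C.C[CH:3]=[O:2]>>CO[C@@H:9]1[CH:8]=[CH:1][C@H:5](C)[C@H:3](C)[O:2]1`

`C/[CH:5]=[CH:1]/[CH:8]=[CH:9]/Cl.C[CH:3]=[O:2]>>C[C@@H:5]1[CH:1]=[CH:8][C@H:9](Cl)[O:2][C@@H:3]1C`

Each of the two reactions drawn here, read from left to right, is a hetero-Diels-Alder reaction of a diene with a heterodienophile.

Both reactions share acetaldehyde as the heterodienophile, with its carbonyl carbon C3 and its oxygen O2, and both share the carbon skeleton of the diene: a chain of four carbons, C9, C8, C1 and C5, with double bonds between C9 and C8 and between C1 and C5, and a methyl group on C5. The methyl group on C3 also stands in both. In the methoxy member and in the chloro member alike, two new bonds form: C5-C3 joins one diene terminus to the carbonyl carbon, and C9-O2 joins the other terminus to the carbonyl oxygen. As drawn, no bond breaks. C3-O2 drops to a single bond, as do C5-C1 and C8-C9, and C1-C8 rises to a double bond. The one group that is changed sits on C9: a methoxy group in the methoxy member, a chlorine atom in the chloro member. C9 is one end of the new bond C9-O2: the changed group stands on an atom that gains a bond. Each product is a six-membered ring of O2, C9, C8, C1, C5 and C3, with methyl groups on C3 and C5 and the methoxy group or the chlorine atom on C9, next to the ring oxygen.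

The energies at both levels rest on the geometries optimised at B3LYP-D3(BJ)/def2-SVP; a barrier means, for both members, the height above the separated molecules; no lower barrier is named where the two lie within 1.0 kcal/mol; all barriers here are electronic energies in the gas phase. The methoxy member comes to a barrier of 15.8 kcal/mol at B3LYP-D3(BJ)/def2-SVP, the chloro member to one of 21.9 kcal/mol; between the two lies a gap of 6.1 kcal/mol, the methoxy member being the lower. The methoxy member's barrier stands at 20.2 kcal/mol and the chloro member's at 26.4 kcal/mol at ωB97M-V/def2-TZVP: the methoxy member has the lower barrier, by 6.2 kcal/mol. With the change of level the methoxy member's barrier moves by +4.4 kcal/mol and the chloro member's by +4.5 kcal/mol; the chloro member's barrier less the methoxy member's makes a gap of +6.1 kcal/mol before the change and of +6.2 kcal/mol after, a move of 0.1 kcal/mol. Over 509 counted pairs, made of 516 reactions of this class, the median size of a barrier's move is 5.1 kcal/mol, that of a gap's move 0.5 kcal/mol; 0.9 kcal/mol or less is the move of eight gaps in ten; where the gap is called at B3LYP-D3(BJ)/def2-SVP, in 357 pairs, the order holds at ωB97M-V/def2-TZVP in 331, turns in 1 and is too close to call in 25; this pair is among those counted. Where a further pair of the class comes in, the estimate of the gap at ωB97M-V/def2-TZVP is the gap at B3LYP-D3(BJ)/def2-SVP, to within 0.9 kcal/mol in eight cases of ten; against a gap's 0.5 kcal/mol, a barrier's own median move is 5.1 kcal/mol: twice as much or more; these numbers leave aside how near either level comes to the truth. Worked on this pair: a move of 0.1 kcal/mol, within the allowance of 0.9 kcal/mol; the methoxy member has the lower barrier at B3LYP-D3(BJ)/def2-SVP and at ωB97M-V/def2-TZVP alike: the order holds.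

How often such an estimate holds was counted on some computed cases of the class; for further cases it may hold less often.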